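First, the drawing: `O[O-:4].CC(C)[CH2:2][S+:9](C)C>>CC(C)[CH2:2][O:4]O.C[S:9]C`. On the left, S9 carries the positive charge and three carbons: two methyl groups and the methylene carbon C2. C2 is joined to a carbon that bears two methyl groups and one hydrogen, so the chain branches right next to the reacting centre. In the other partner, O4 carries the negative charge and is bonded to a second oxygen, which bears the hydrogen. On the right, O4 sits on C2 and keeps its link to that second oxygen, while S9 is neutral and keeps its two methyl groups. The bond O4-C2 forms and the bond C2-S9 breaks.

The step drawn here, read from left to right, is a bimolecular nucleophilic substitution at an onium salt by an anion.

What should set the barrier? From the structures, the lone pairs on the oxygen beside O4 should make the anion unusually reactive toward carbon for its basicity, and that should ease the step. The forecaster reasoned that the charged sulfur would be an excellent leaving group, since the C2-S9 bond should be weak and its cleavage would discharge a cation. An anion approaching a cation should be electrostatically favoured, but the forecaster thought the medium would stabilise the spread charge of the transition state less than the separated ions. The two methyl groups on the carbon next to C2 should obstruct the backside approach and add to the barrier.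

For the overall energy, the forecaster reasoned that a weak carbon-sulfur bond would be exchanged for a stronger carbon-oxygen bond. Two ions becoming two neutral closed-shell molecules should add to that, so the step should run strongly downhill even with the separated ions stabilised by the medium.

Now the height of the saddle point. The setting, unless another is named: electronic energy, ωB97M-V/def2-TZVP//B3LYP-D3(BJ)/ma-def2-SVP (with p functions on hydrogen), a conductor-like polarizable continuum model of acetonitrile, with a barrier measured from the separated molecules; the geometries were optimised in that medium too. The calculation finds a barrier that comes to 7.3 kcal/mol above the separated molecules, in electronic energy at ωB97M-V/def2-TZVP//B3LYP-D3(BJ)/ma-def2-SVP (with p functions on hydrogen) in a conductor-like polarizable continuum model of acetonitrile. The blind forecast of 13.0 kcal/mol for the barrier in electronic energy above the separated molecules at ωB97M-V/def2-TZVP//B3LYP-D3(BJ)/ma-def2-SVP (with p functions on hydrogen) in a conductor-like polarizable continuum model of acetonitrile turned out 5.7 kcal/mol too high.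

Next question: counted from where? The two partners also form a complex at the reactant end of the path, and that minimum is a starting point of its own. From there the computed climb is a barrier that comes to 17.1 kcal/mol above the complex of the two partners, in electronic energy at ωB97M-V/def2-TZVP//B3LYP-D3(BJ)/ma-def2-SVP (with p functions on hydrogen) in a conductor-like polarizable continuum model of acetonitrile. Counted from the complex of the two partners the barrier in electronic energy at B3LYP-D3(BJ)/ma-def2-SVP (with p functions on hydrogen) in a conductor-like polarizable continuum model of acetonitrile is 7.0 kcal/mol higher than counted from the separated molecules. The depth of the complex is no sharp number here: in a double-zeta basis close partners borrow each other's basis functions, and that lowers both the complex and the transition state by a few kcal/mol against the separated molecules.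

Keep that note with that one comparison. Now back to the separated molecules as the zero, with the geometries left as they are and only the energy method swapped. On the geometries optimised at B3LYP-D3(BJ)/ma-def2-SVP (with p functions on hydrogen), the saddle point's and those of the minima on both sides, the barrier in electronic energy above the separated molecules in a conductor-like polarizable continuum model of acetonitrile comes to 6.8 kcal/mol at B3LYP-D3(BJ)/ma-def2-SVP (with p functions on hydrogen), 4.5 kcal/mol at B3LYP-D3(BJ)/def2-TZVP, 7.9 kcal/mol at M06-2X/def2-TZVP, 6.0 kcal/mol at PBE0-D3(BJ)/def2-TZVP and 7.3 kcal/mol at ωB97M-V/def2-TZVP.

Last, where the step leads. The step has a -33.7 kcal/mol reaction energy between the minima at the two ends of the path, in electronic energy at ωB97M-V/def2-TZVP//B3LYP-D3(BJ)/ma-def2-SVP (with p functions on hydrogen) in a conductor-like polarizable continuum model of acetonitrile. The same two minima show a -30.3 kcal/mol reaction energy between the minima at the two ends of the path, in electronic energy at B3LYP-D3(BJ)/ma-def2-SVP (with p functions on hydrogen) in a conductor-like polarizable continuum model of acetonitrile. It also has a -40.6 kcal/mol reaction energy between the separate, relaxed molecules of the two sides, in electronic energy at ωB97M-V/def2-TZVP//B3LYP-D3(BJ)/ma-def2-SVP (with p functions on hydrogen) in a conductor-like polarizable continuum model of acetonitrile. The blind forecast of -40.0 kcal/mol for the reaction energy in electronic energy between the separate, relaxed molecules of the two sides at ωB97M-V/def2-TZVP//B3LYP-D3(BJ)/ma-def2-SVP (with p functions on hydrogen) in a conductor-like polarizable continuum model of acetonitrile turned out 0.6 kcal/mol too high, which counts as a hit.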